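Question: in the step `C[Si:9](C)(C)[N:5](c1ccncc1)[CH:1]=[O:3]>>C[Si:9](C)(C)[O:3]/[CH:1]=[N:5]/c1ccncc1`, where on its path does the saddle point lie, and where does that place stand among the steps of its class?

The bond to be made is Si9-O3 and the bond to be broken is Si9-N5. The step drawn here, read from left to right, is a 1,3-shift of a silyl group from nitrogen to oxygen.

The reactant is a neutral amide of formic acid. Its nitrogen, N5, carries three substituents: the silicon atom Si9, the carbonyl carbon C1 and a pyridine ring. That ring is joined to N5 through the ring carbon opposite the ring nitrogen. Si9 bears three methyl groups, so the group that moves is a trimethylsilyl group. C1 bears one hydrogen and is doubly bonded to O3, and O3 has no other neighbour in the reactant.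

The product is a neutral isomer of the reactant. In it O3 carries the trimethylsilyl group and remains bonded to C1. C1 keeps its hydrogen, and N5 has two neighbours, C1 and the same pyridine ring. Read from left to right, Si9 leaves one end of the chain N5, C1, O3 and binds to the other end. In the same step, N5-C1 rises to a double bond and C1-O3 drops to a single bond. The four atoms that carry the change are therefore Si9, N5, C1 and O3.

Everything else stands the same on both sides of the arrow. The three methyl groups remain on Si9, the pyridine ring remains on N5, and the hydrogen remains on C1. The chain N5, C1, O3 stays intact throughout, with C1 bonded to both of its ends on each side. The silyl group changes its place along that chain, and the double bond changes its place within it.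

A bond's progress is the share made of its change in Wiberg bond order from end to end of the path; the energies, electronic, in the gas phase, at B3LYP-D3(BJ)/def2-SVP, count from the minimum at the reactant end of the path. The barrier comes to 19.6 kcal/mol, the reaction energy to +1.3 kcal/mol. At the saddle point Si9-O3 measures 2.06 Å (bond order 0.36) and Si9-N5 measures 2.09 Å (bond order 0.43). The 120 steps of its class, computed alike, have a median of 51% for how far the two forming and breaking bonds have come at the saddle point, and eight of ten lie between 48% and 55%; here it is 47% on the mean: this step lies at the lower edge of that span, within a point of its end. Cut in two at their median reaction energy, +4.6 kcal/mol, these steps part so: the less uphill half has its saddle points at a median of 49%, the other half at 52%: 3 points apart, the less uphill half the less far along, but step by step the tie is weak (a correlation of +0.49 between reaction energy and progress; under +0.50): in this class the two halves do not part clearly; this step is of the less uphill half. Its class beside two others computed alike, in the order of their median reaction energies; each gives that median and the median of how far the bonds have come at the saddle points: 281 steps of the kind a 1,3-dipolar cycloaddition of a nitrile imine to an alkene: -56.1 kcal/mol, 23%; 176 steps of the kind a 6 pi electrocyclic ring closure: -22.7 kcal/mol, 40%; this step's own class, 120 steps: +4.6 kcal/mol, 51%. Within 4 points of the median of this step's class: there lie eight of ten or more of its steps, and so much a next step of the class has to allow for.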